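Let us start with what is drawn on the board. Partner A is `CC[C:9]#[N+:7][N-:3]C`, which bears N3, N7 and C9, and partner B is `N#C/[CH:5]=[CH:8]/C#N`, which bears C5 and C8. On partner A, C9 carries an ethyl group and N3 a methyl group, with N7 sitting between them; as drawn, N7 bears the positive formal charge and N3 the negative one. On partner B, C5 and C8 are the two ends of a double bond, and each end carries one hydrogen and one cyano group, the two cyano groups trans to each other. Two bonds must form: C9-C5 is a new bond, and N3-C8 is a new bond. That closes a ring of five atoms in the product. C5-C8 drops to a single bond, and C9-N7 drops from a triple to a double bond.

What would one anticipate from the structures alone? The forecaster reasoned that the filled frontier orbital of the three-atom partner lies high and that the cyano groups pull the empty orbital of the alkene down. It reasoned that this pairing, with a cheap bending of the three-atom partner, should keep the barrier positive. The forecaster argued that the alkene has the same substituent at both ends, so any bias would have to come from the other partner. It thought that the filled orbital weighs heaviest on the carbon terminus, so the carbon-carbon contact should be tighter and further along than the nitrogen-carbon contact.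

Now we go to the saddle point, where the reacting atoms form a ring of five atoms. The optimised structure has lengths of 2.32 Å for C9-C5 and 2.38 Å for N3-C8 at the transition state. For the carbon-carbon contact, the forecast of 2.18 Å for C9-C5 is 0.14 Å shorter than the calculated value and counts as a hit. The forecast of 2.45 Å for N3-C8 is 0.07 Å longer than the calculated value and counts as a hit.

How far has each bond come? A word on definitions: the charges are IAO charges and the bond orders are of Wiberg's kind, in the IAO basis, at B3LYP-D3(BJ)/def2-SVP. We find that C9-C5 has made 22% of its change in bond order at the transition state, and N3-C8 has made 19% of its change in bond order. On the matter of which bond is further: the blind forecast that C9-C5 would be further along than N3-C8 at the transition state does not hold: at the transition state, C9-C5 and N3-C8 are about equally far along. Where along the path does this geometry lie? The transition state is early.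

Which partner hands over electrons? In the calculation, partner A has given up 0.23 e of charge at the transition state.

Only now the height. Our convention: energies are given in electronic energy at ωB97M-V/def2-TZVP//B3LYP-D3(BJ)/def2-SVP in the gas phase, unless something else is named, and a barrier is counted from the separated molecules. The computed climb comes out as a barrier of -3.6 kcal/mol in electronic energy above the separated molecules at ωB97M-V/def2-TZVP//B3LYP-D3(BJ)/def2-SVP in the gas phase. Where does a negative value come from? At the geometry level, the 9.1 kcal/mol of electronic energy to distort partner A, the 3.8 kcal/mol of electronic energy to distort partner B and the electronic interaction energy of -19.5 kcal/mol between them add up to the barrier of -6.6 kcal/mol in electronic energy above the separated molecules at B3LYP-D3(BJ)/def2-SVP in the gas phase. The step ends with a reaction energy of -68.4 kcal/mol in electronic energy between the separate, relaxed molecules of the two sides at ωB97M-V/def2-TZVP//B3LYP-D3(BJ)/def2-SVP in the gas phase. As to the height, the blind forecast of 9.5 kcal/mol for the barrier in electronic energy above the separated molecules at ωB97M-V/def2-TZVP//B3LYP-D3(BJ)/def2-SVP in the gas phase lies 13.1 kcal/mol over the calculated value.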